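Trust the drawing first, and nothing beyond it: `C[CH2:4][OH:7].C[C:1](c1ncco1)=[O:3]>>C[CH:4]=[O:7].C[C@H:1](c1ncco1)[OH:3]`. C4 carries a methyl group, the oxygen O7 with its hydrogen H7, and the hydrogen H4. C1 carries a methyl group, the doubly bound oxygen O3 and a ring. That ring has five atoms: three carbons, one nitrogen and one oxygen. The ring carbon joined to the carbonyl carbon stands between the nitrogen and the oxygen.

The step drawn here, read from left to right, is an uncatalysed transfer of two hydrogens from an alcohol to a carbonyl group.

Two bonds form, H4-C1 and H7-O3, and two break, H4-C4 and O7-H7. C4-O7 rises to a double bond and C1-O3 drops to a single bond. So each hydrogen crosses between the molecules: H4 from carbon to carbon, H7 from oxygen to oxygen.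

Beyond that the drawing is silent, and every claim needs a convention. Energies first: unless something else is named, barriers are counted from the complex of the two partners and given in electronic energy, in the gas phase, at B3LYP-D3(BJ)/def2-SVP. For the bonds, charges are IAO charges and bond orders are Wiberg bond orders in the IAO basis.

On the reactant side of the path, how far does H4 stand from C1, and H7 from O3? The point at 26% of the stretch of the path in which the bonds change has an electronic energy at B3LYP-D3(BJ)/def2-SVP in the gas phase of 16.7 kcal/mol above the complex of the two partners, with 1.75 Å for H4-C1 (bond order 0.09), 1.50 Å for H7-O3 (0.15), 1.11 Å for H4-C4 (0.84), 0.98 Å for O7-H7 (0.72).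

Where, then, does the transition state lie? The transition state comes at 53% of the stretch of the path in which the bonds change. How is such a place to be graded, early or late? Early or late is judged here by the bond orders: on average the four forming and breaking bonds have come 53% of their way at the transition state (early under 40%, late over 60%), which makes it central; the place on the way, in per cent of the stretch, is a second measure.

A claim of this kind needs checking bond by bond. The path runs in one stage. Do H4-C1 and H7-O3 really change together, or does one run ahead of the other? Along the path H7-O3 and H4-C1 change together. At the transition state, has H4-C4 gone any further than H4-C1? H4-C4 and H4-C1 are about equally far along at the transition state. And the other hydrogen: has H7-O3 gone any further than O7-H7? H7-O3 and O7-H7 are about equally far along at the transition state.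

What, then, are the lengths and orders of the four bonds around H4 and H7 at the highest point? The point at 53% of the stretch of the path in which the bonds change has an electronic energy at B3LYP-D3(BJ)/def2-SVP in the gas phase of 32.3 kcal/mol above the complex of the two partners, with 1.36 Å for H4-C1 (bond order 0.44), 1.16 Å for H7-O3 (0.47), 1.34 Å for H4-C4 (0.47), 1.22 Å for O7-H7 (0.40). The path goes on beyond the point at 53% of that stretch: the energy there is still 29.7 kcal/mol above the minimum at the product end of the path. Next comes a reaction energy of 2.6 kcal/mol between the minima at the two ends of the path, in electronic energy at B3LYP-D3(BJ)/def2-SVP in the gas phase.

How high, in the end, is the barrier to moving H4 and H7? The calculation finds a 32.3 kcal/mol barrier above the complex of the two partners, in electronic energy at B3LYP-D3(BJ)/def2-SVP in the gas phase. Beside it stands a 36.8 kcal/mol barrier above the complex of the two partners, in electronic energy at ωB97M-V/def2-TZVP//B3LYP-D3(BJ)/def2-SVP in the gas phase.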